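`CS(=O)(=O)[N:1]=[N+:4]=[N-:5].C/[CH:7]=[CH:9]/C`

Start with the structures and look at what sits on the reacting atoms. In the azide, N1 carries the methylsulfonyl group, N4 is the central nitrogen with a formal positive charge, and N5 is the bare terminal nitrogen with a formal negative charge. In the alkene, C7 and C9 each carry one methyl group and one hydrogen, and the two methyl groups are drawn trans. Here is the step: `CS(=O)(=O)[N:1]=[N+:4]=[N-:5].C/[CH:7]=[CH:9]/C>>CS(=O)(=O)[N:1]1[N:4]=[N:5][C@@H:9](C)[C@@H:7]1C`.

The step drawn here, read from left to right, is a 1,3-dipolar cycloaddition of an azide to an alkene.

What must change? Two bonds form, N1-C7 and N5-C9, and a ring closes through N1, N4, N5, C9 and C7. N1-N4 drops to a single bond, and so does C7-C9.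

So how high does the saddle point stand? And when you quote its barrier, is that one number or several?

Before any energy, fix the convention: unless the sentence names something else, read every energy as electronic energy at ωB97M-V/def2-TZVP on geometries from B3LYP-D3(BJ)/def2-SVP in the gas phase and every barrier as measured from the separated molecules. On that footing, the saddle point stands at a barrier that comes to 18.6 kcal/mol in electronic energy above the separated molecules at ωB97M-V/def2-TZVP//B3LYP-D3(BJ)/def2-SVP in the gas phase.

Now walk through the kinds of energy, one at a time. Zero-point energy is the vibrational energy that every molecule keeps even in its lowest state. With that term included, you have a barrier that comes to 19.9 kcal/mol in electronic energy with zero-point energy above the separated molecules at ωB97M-V/def2-TZVP//B3LYP-D3(BJ)/def2-SVP in the gas phase.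

What about enthalpy? For this saddle point you get a barrier that comes to 19.2 kcal/mol in enthalpy above the separated molecules at ωB97M-V/def2-TZVP//B3LYP-D3(BJ)/def2-SVP in the gas phase.

Now free energy. Here you find a barrier that comes to 32.1 kcal/mol in free energy (harmonic, 1 atm) above the separated molecules at ωB97M-V/def2-TZVP//B3LYP-D3(BJ)/def2-SVP in the gas phase. You can also read this step as a shift: going from electronic energy to free energy (harmonic, 1 atm) at B3LYP-D3(BJ)/def2-SVP in the gas phase raises the barrier, counted from the separated molecules, by 13.5 kcal/mol.

And the treatment of the low modes? It brings you to a barrier that comes to 32.6 kcal/mol in free energy (low modes after Grimme, 1 atm) above the separated molecules at ωB97M-V/def2-TZVP//B3LYP-D3(BJ)/def2-SVP in the gas phase.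

What remains is the standard state. Change it, and the saddle point stands at a barrier that comes to 30.2 kcal/mol in free energy (harmonic, 1 M) above the separated molecules at ωB97M-V/def2-TZVP//B3LYP-D3(BJ)/def2-SVP in the gas phase. The low-mode treatment on that same standard state gives a barrier that comes to 30.7 kcal/mol in free energy (low modes after Grimme, 1 M) above the separated molecules at ωB97M-V/def2-TZVP//B3LYP-D3(BJ)/def2-SVP in the gas phase.

Next, hold the geometries still and change the level. What do you see? One set of structures, the saddle point and the minima on both sides as optimised at B3LYP-D3(BJ)/def2-SVP, gives a barrier in electronic energy above the separated molecules in the gas phase of 11.5 kcal/mol at B3LYP-D3(BJ)/def2-SVP, 15.6 kcal/mol at B3LYP-D3(BJ)/def2-TZVP, 11.9 kcal/mol at PBE0-D3(BJ)/def2-SVP, 16.2 kcal/mol at ωB97X-D/def2-SVP and 18.6 kcal/mol at ωB97M-V/def2-TZVP.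

Take these one at a time against the geometry's own level. First, from B3LYP-D3(BJ)/def2-SVP to B3LYP-D3(BJ)/def2-TZVP//B3LYP-D3(BJ)/def2-SVP the barrier, counted from the separated molecules, rises by 4.1 kcal/mol; both barriers are in electronic energy in the gas phase. Then, from B3LYP-D3(BJ)/def2-SVP to PBE0-D3(BJ)/def2-SVP//B3LYP-D3(BJ)/def2-SVP the barrier, counted from the separated molecules, moves by 0.4 kcal/mol: the two values count as about the same; both barriers are in electronic energy in the gas phase. Last, from B3LYP-D3(BJ)/def2-SVP to ωB97X-D/def2-SVP//B3LYP-D3(BJ)/def2-SVP the barrier, counted from the separated molecules, rises by 4.7 kcal/mol; both barriers are in electronic energy in the gas phase.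

Where does the step lead?

The step has a reaction energy of -26.6 kcal/mol in electronic energy between the minima at the two ends of the path at ωB97M-V/def2-TZVP//B3LYP-D3(BJ)/def2-SVP in the gas phase.

The same path shows a reaction energy of -21.0 kcal/mol in electronic energy between the minima at the two ends of the path at B3LYP-D3(BJ)/def2-SVP in the gas phase.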